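`N#Cc1cccc([C:5]2=[CH:10][CH2:6][S:9](=O)(=O)[CH2:1][CH:8]=[CH:3]2)c1`

C6-S9 and C1-S9 are the two bonds that have to be broken in `N#Cc1cccc([C:5]2=[CH:10][CH2:6][S:9](=O)(=O)[CH2:1][CH:8]=[CH:3]2)c1>>N#Cc1cccc(/[C:5]([CH:10]=[CH2:6])=[CH:3]/[CH:8]=[CH2:1])c1.O=[S:9]=O`, and no new pair of atoms has to be joined. The reactant, `N#Cc1cccc([C:5]2=[CH:10][CH2:6][S:9](=O)(=O)[CH2:1][CH:8]=[CH:3]2)c1`, is a ring of seven atoms: S9, then the methylene carbons C6 and C1 on its two sides, then C10 and C8, and then C5 and C3, which are bonded to each other and close the ring. S9 carries two oxygen atoms, and these stay on it: they leave with S9 as the small product `O=S=O`. The other product, `[CH2:1]=[CH:8]/[CH:3]=[C:5](\[CH:10]=[CH2:6])c1cccc(C#N)c1`, holds all six ring carbons in one open chain, running C6, C10, C5, C3, C8, C1. As drawn, from left to right, this step is a cheletropic loss of sulfur dioxide from a 2,7-dihydrothiepine 1,1-dioxide to a hexa-1,3,5-triene whose middle double bond is cis along the chain.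

The drawn structures also say what happens along the carbon skeleton. C10-C5 and C3-C8, double in the reactant, each drops to a single bond. C6-C10 rises to a double bond, C5-C3 rises to a double bond, and C8-C1 rises to a double bond. The two carbon-carbon double bonds of the ring thus become three in the open chain, and C6 and C1, with two hydrogens each, become its methylene ends.

The step bears one substituent. C5 carries a phenyl ring, and that phenyl ring carries a cyano group meta to the carbon bonded to C5. C10, C3 and C8 each carry one hydrogen. Hydrogen is therefore all that stands on the carbons of the two breaking bonds, and the sulfur atom bears its two oxygens and nothing else. The substituent makes the two sides of the ring unlike. C6 is joined through C10 to the substituted C5, two bonds away, while C1 is joined through C8 to C3, which bears hydrogen, and C5 lies three bonds from C1. In the product the phenyl ring stands on C5, an inner atom of the chain, at one end of the middle double bond C5-C3. C5 also holds the arm C10-C6, and the other end of that double bond, C3, holds a hydrogen and the arm C8-C1.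

Counted from the minimum at the reactant end of the path, the energies are electronic, at B3LYP-D3(BJ)/def2-SVP in the gas phase; how far a bond has come is measured by the share made of its change in Wiberg bond order from end to end of the path. The barrier comes to 20.2 kcal/mol, the reaction energy to +12.5 kcal/mol. The saddle point in numbers: C6-S9 2.52 Å (bond order 0.19) and C1-S9 2.26 Å (bond order 0.33). The 106 steps of its class, computed alike, have a median of 64% for how far the two breaking bonds have come at the saddle point, and eight of ten lie between 59% and 67%; here it is 65% on the mean: this step lies inside that span. Of these steps the half with a reaction energy of +12.3 kcal/mol or under has its saddle points at a median of 63%, the other half at 65%: 2 points apart, the less uphill half the less far along, but step by step the tie is weak (a correlation of +0.47 between reaction energy and progress; under +0.50): in this class the two halves do not part clearly; this step is of the more uphill half. Three classes computed alike, in the order of their median reaction energies, each with that median and with the median of how far the bonds have come at its saddle points: a diimide reduction of an alkene, 231 steps: -71.4 kcal/mol, 21%; a [4+2] cycloaddition of an alpha-oxoketene with a carbonyl compound to a 1,3-dioxin-4-one, 179 steps: -23.6 kcal/mol, 23%; this step's class, 106 steps: +12.3 kcal/mol, 64%. On a next step of this step's class allow for 5 points to either side of the class's median: eight of ten or more of its steps lie within that. With the geometries unchanged, a better level, ωB97M-V/def2-TZVP, gives this step a barrier of 37.2 kcal/mol and a reaction energy of +22.8 kcal/mol. At ωB97M-V/def2-TZVP the median reaction energy for this step's class would be about +22 kcal/mol in place of +12.3 kcal/mol.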